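`C/[CH:3]=[N:9]\[N:6]=[C:8](\C)O`

How does this open chain close up into a ring, and how high is the climb?

Good question; let us take it slowly and begin with the drawing. C3 carries a methyl group and one hydrogen. C8 carries a methyl group and a hydroxyl group. Between these two carbons stand N9 and N6, which bear no groups, so the chain runs C3, N9, N6, C8, with a double bond at each end and a single bond in the middle. Here is the reaction as drawn: `C/[CH:3]=[N:9]\[N:6]=[C:8](\C)O>>C[CH:3]1[N:9]=[N:6][C:8]1(C)O`. The ring on the right has four atoms. Now compare the two sides atom by atom. C8-C3 forms. C8-N6 drops to a single bond, C3-N9 drops to a single bond, and N6-N9 rises to a double bond.

Next, think as somebody would who has only these structures at hand. From them one would expect a single concerted closure, with one transition state and no intermediate on the way. The forecaster reasoned that the ring would be costly to make and that the conjugation of the open chain would be lost, so the closure should be strongly uphill. The forecaster argued that a strongly uphill step should have a transition state resembling the product. The forecaster concluded that the transition state would be late. The forecaster thought that the intrinsic cost of closing a conjugated chain into a four-membered ring with two nitrogen atoms should set the barrier, and that the nitrogen-nitrogen double bond in the ring would add to it.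

Now let the calculation speak. What follows is electronic energy at B3LYP-D3(BJ)/def2-SVP in the gas phase wherever nothing else is named, with each barrier counted from the minimum at the reactant end of the path. By bond order is meant the Wiberg bond order in the IAO basis.

Keep your eye on the new bond, C8-C3. At 2% of the stretch of the path in which the bonds change the electronic energy at B3LYP-D3(BJ)/def2-SVP in the gas phase is 43.4 kcal/mol above the minimum at the reactant end of the path, with C8-C3 at 2.44 Å (bond order 0.08).

Where does the transition state lie? The transition state comes at 46% of the stretch of the path in which the bonds change. As to the position of the saddle point, the blind forecast that the transition state would be late does not hold: judged by how far the bond changes have come, the transition state is central.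

How high is that saddle point? The calculation gives a barrier in electronic energy above the minimum at the reactant end of the path at B3LYP-D3(BJ)/def2-SVP in the gas phase that comes to 66.9 kcal/mol. Beside it stands a barrier in electronic energy above the minimum at the reactant end of the path at ωB97M-V/def2-TZVP//B3LYP-D3(BJ)/def2-SVP in the gas phase that comes to 65.4 kcal/mol. On the height, the blind forecast of 48.0 kcal/mol for the barrier in electronic energy above the minimum at the reactant end of the path at B3LYP-D3(BJ)/def2-SVP in the gas phase came out 18.9 kcal/mol too low.

And the shape of the path? The blind forecast that the path would run in one stage holds: the path runs in one stage.

Now cross the saddle point and look at C8-C3 again. At 52% of the stretch of the path in which the bonds change the electronic energy at B3LYP-D3(BJ)/def2-SVP in the gas phase is 66.3 kcal/mol above the minimum at the reactant end of the path, with C8-C3 at 2.09 Å (bond order 0.57). At 52% of that stretch the path is not yet at its end: the energy there lies 44.2 kcal/mol above the minimum at the product end of the path. The ring closure comes with a 22.1 kcal/mol reaction energy in electronic energy between the minima at the two ends of the path at B3LYP-D3(BJ)/def2-SVP in the gas phase.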